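Let us put the two partners on the board: the ring `O=c1o[cH:1][cH:6][cH:8][cH:7]1` and the vinyl compound `c1csc([CH:4]=[CH2:9])n1`, and the step as drawn is `O=c1o[cH:1][cH:6][cH:8][cH:7]1.c1csc([CH:4]=[CH2:9])n1>>O=C1O[C@@H:1]2[CH:6]=[CH:8][C@H:7]1[C@@H:4](c1nccs1)[CH2:9]2`. Reading around the ring, C1 sits beside the ring oxygen and C7 sits beside the carbonyl carbon, with C6 and C8 between them. On the vinyl compound, C9 is a bare methylene end and C4 carries the thiazol-2-yl group. Two bonds form, C7-C4 and C1-C9. In the product as drawn, C8-C6 is the double bond left in the ring. The other member keeps the same ring and swaps only that group, giving the cyclopropyl partner `C1CC1[CH:4]=[CH2:9]`. So the one change we have made stands directly on C4, an atom that gains a bond.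

What would a chemist say from these structures alone? The forecaster reasoned that the thiazol-2-yl ring would conjugate with the vinyl group and would lower the accepting orbital of that partner. It reasoned that a saturated cyclopropyl group would do less for that orbital. The forecaster concluded that the thiazol-2-yl member would have the lower barrier by a clear margin.

For the energies, unless the sentence names something else, read every energy as electronic energy at ωB97M-V/def2-TZVP on geometries from B3LYP-D3(BJ)/def2-SVP in the gas phase and every barrier as measured from the separated molecules. On the order of the two members, the blind forecast that the thiazol-2-yl member would have the lower barrier holds: the barrier in electronic energy above the separated molecules at ωB97M-V/def2-TZVP//B3LYP-D3(BJ)/def2-SVP in the gas phase for the thiazol-2-yl member, 17.1 kcal/mol, is lower than that for the cyclopropyl member, 20.4 kcal/mol. The blind forecast of 2.5 kcal/mol for the gap by which the thiazol-2-yl member would lie below the other, both barriers taken in electronic energy above the separated molecules at ωB97M-V/def2-TZVP//B3LYP-D3(BJ)/def2-SVP in the gas phase, came out 0.8 kcal/mol too small, which counts as a hit. Across the one change on C4, the barrier in electronic energy above the separated molecules at ωB97M-V/def2-TZVP//B3LYP-D3(BJ)/def2-SVP in the gas phase of the thiazol-2-yl member lies 3.3 kcal/mol below that of the cyclopropyl member. A second pair of barriers sits beside these: the barrier in electronic energy above the separated molecules at B3LYP-D3(BJ)/def2-SVP in the gas phase for the cyclopropyl member, 16.4 kcal/mol, is higher than that for the thiazol-2-yl member, 11.7 kcal/mol.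

Now we turn to the two transition states and draw in the forming bonds. The charges are IAO charges and the bond orders are of Wiberg's kind, in the IAO basis, at B3LYP-D3(BJ)/def2-SVP. The group stands on C4. The bond to ask about next is C7-C4. C7-C4 at the transition state of the thiazol-2-yl member, 2.56 Å, is longer than that bond at the transition state of the cyclopropyl member, 2.36 Å. Then we move to the other end of the partner, where C9 meets C1. C1-C9 at the transition state of the cyclopropyl member, 2.08 Å, is longer than that bond at the transition state of the thiazol-2-yl member, 1.96 Å. Now we hold the two bonds of each member side by side. Within one member, C1-C9 at the transition state of the thiazol-2-yl member, 1.96 Å, is shorter than C7-C4, 2.56 Å, and at the transition state of the thiazol-2-yl member, C1-C9 is further along than C7-C4. On the board beside it, C7-C4 at the transition state of the cyclopropyl member, 2.36 Å, is longer than C1-C9, 2.08 Å. The transition state is early in both members.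

Charges on the two carbons of the vinyl partner come next, with C4 on the left of the board. The charge on C4 at the transition state of the thiazol-2-yl member, -0.14 e, is more negative than that at the transition state of the cyclopropyl member, -0.10 e, and the charge on C9 at the transition state of the thiazol-2-yl member, -0.26 e, is more positive than that at the transition state of the cyclopropyl member, -0.29 e. On the ring side, the two members are about the same in the charge on C7 and the charge on C1, all at the transition state. We finish the scheme at the product side of the step, where the reaction energy in electronic energy between the separate, relaxed molecules of the two sides at ωB97M-V/def2-TZVP//B3LYP-D3(BJ)/def2-SVP in the gas phase for the cyclopropyl member, -30.7 kcal/mol, and that for the thiazol-2-yl member, -29.8 kcal/mol, are about the same.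

And the C1-C9 distance at the transition state: how does it go with the barrier in these two members?

In this pair the lower barrier in electronic energy above the separated molecules at ωB97M-V/def2-TZVP//B3LYP-D3(BJ)/def2-SVP in the gas phase goes with the shorter C1-C9 distance at the transition state.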